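At the reacting atoms of `CC/[N:6]=[CH:1]/[CH:2]=[CH:5]\[O:4][SiH:8](C)C>>CC[N:6](/[CH:1]=[CH:2]\[CH:5]=[O:4])[SiH:8](C)C`, silicon Si8 sits on oxygen O4 and carries one hydrogen and two methyl groups, while nitrogen N6 carries an ethyl group and a double bond to C1. The step drawn here, read from left to right, is a 1,5-shift of a silyl group from oxygen to nitrogen. The reactant is an open-chain imine whose other end is a silyl enol ether: the five atoms N6, C1, C2, C5 and O4 run along the chain in that order, with double bonds at N6-C1 and C2-C5 and single bonds at C1-C2 and C5-O4. N6-Si8 forms and O4-Si8 breaks. In the same step, N6-C1 drops to a single bond, C1-C2 rises to a double bond, C2-C5 drops to a single bond and C5-O4 rises to a double bond. The product, `CC[N:6](/[CH:1]=[CH:2]\[CH:5]=[O:4])[SiH:8](C)C`, is an aldehyde at C5, with O4 now bearing no silicon, and N6 now bears Si8, the ethyl group and C1 on three single bonds. Geometries from B3LYP-D3(BJ)/def2-SVP; on them electronic energies in the gas phase, barriers from the reactant at its lowest located minimum. This step's barrier reads 5.0 kcal/mol at B3LYP/def2-SVP and 3.5 kcal/mol at B3LYP-D3(BJ)/def2-SVP, a move by -1.5 kcal/mol. Of its class 64 steps are computed alike: for them that move has a median of -1.5 kcal/mol, and eight of ten lie between -4.2 kcal/mol and -0.7 kcal/mol: this step lies inside that span. The class moves by -1.5 kcal/mol in the median, by less than its allowance; on a single step the median may help or not; for a next step computed alike expect the barrier at B3LYP-D3(BJ)/def2-SVP within 2.7 kcal/mol of its barrier at B3LYP/def2-SVP plus the class's median: of the steps counted, eight of ten or more bear that out. This step's own barriers, 5.0 kcal/mol at B3LYP/def2-SVP and 3.5 kcal/mol at B3LYP-D3(BJ)/def2-SVP, differ by 1.5 kcal/mol; once the median is added the distance is 0.0 kcal/mol (the sum: 3.5 kcal/mol): within the allowance. This step belongs to the 64 steps counted.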